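Read the groups off the drawing before you do anything with them: `C[C:7]#[N+:9][N-:8]c1ccccc1.CS[C:2]#[C:5]C>>CS[c:2]1[c:7](C)[n:9][n:8](-c2ccccc2)[c:5]1C`. Which groups sit at the ends of the two molecules on the left? `C[C:7]#[N+:9][N-:8]c1ccccc1` carries a methyl group on C7 and a phenyl group on N8, and `C[C:5]#[C:2]SC` carries a methylthio group on C2 and a methyl group on C5. As drawn, from left to right, this step is a 1,3-dipolar cycloaddition of a nitrile imine to an alkyne.

Take the nitrile imine now. Its chain runs C7, N9, N8. C7 is joined to N9 by a triple bond, N9 bears the formal positive charge, and N8 bears the formal negative charge. What does N9 carry beyond that? Nothing: its two neighbours are C7 and N8. The phenyl group is a six-membered ring of carbons, attached to N8, and it is drawn the same way on both sides of the arrow.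

Now the alkyne. C2 and C5 share a triple bond. The sulfur of the methylthio group sits directly on C2, and the carbon of the methyl group sits directly on C5.

Which bonds are new? C7-C2 forms between the methyl-bearing carbon of the nitrile imine and the sulfur-bearing carbon of the alkyne. N8-C5 forms between the phenyl-bearing nitrogen and the methyl-bearing carbon of the alkyne. And the two triple bonds? C7-N9 and C2-C5 are triple on the left and triple no longer on the right: each is now a bond of the ring.

What do you have in `CS[c:2]1[c:7](C)[n:9][n:8](-c2ccccc2)[c:5]1C`? A new five-membered ring of C2, C7, N9, N8 and C5, with the two nitrogens adjacent and the formal charges gone. C2 bears the methylthio group, C7 and C5 each bear a methyl group, N8 bears the phenyl group, and N9 bears no group.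

Both barriers count from the separated molecules, at B3LYP-D3(BJ)/def2-SVP in the gas phase, with geometries and harmonic frequencies of that level; in this class two molecules meet at the saddle point. Zero-point energy is what a molecule's vibrations keep at absolute zero; a barrier takes in its change from starting point to saddle point. This reaction's barrier: 2.4 kcal/mol in electronic energy, 3.2 kcal/mol with zero-point energy; the correction is +0.8 kcal/mol. Four in five of 108 counted reactions of the class show a correction from +0.5 kcal/mol to +1.1 kcal/mol, median +0.8 kcal/mol. A margin of 0.3 kcal/mol around the electronic barrier plus 0.8 kcal/mol took in at least four in five of these reactions: keep it for a further reaction. Here: 3.2 kcal/mol by the sum, 3.2 kcal/mol by the calculation: 0.0 kcal/mol apart, inside the margin.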